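How far along its path does the saddle point lie when this nitrone meets this carbonyl partner, and does that go with the rest of its class?

Start with the groups on the reacting atoms, as drawn in `C/[CH:8]=[N+:7](/C)[O-:3].FC(F)[C:4](C1CC1)=[O:9]>>C[C@@H:8]1[N:7](C)[O:3][C@@:4](C(F)F)(C2CC2)[O:9]1`. In the nitrone, C8 bears a methyl group and one hydrogen, and it is double-bonded to N7. N7 bears a second methyl group and a formal positive charge, and it is joined to O3, which has a formal negative charge. In the other molecule, the carbonyl carbon C4 is double-bonded to O9 and bears two groups: a difluoromethyl group and a cyclopropyl ring. The two fluorines sit on the carbon next to C4, and neither is on C4 itself. That cyclopropyl ring has three carbons, and it stands intact on both sides of the arrow.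

The step drawn here, read from left to right, is a 1,3-dipolar cycloaddition of a nitrone to a carbonyl group.

Now read across the arrow. Two new bonds join the two molecules, and each of them links an end of the nitrone to an end of the carbonyl group. C8-O9 forms, joining the carbon end of the nitrone to the carbonyl oxygen. O3-C4 forms, joining the nitrone oxygen to the carbonyl carbon. No bond is drawn as breaking outright. C8-N7 drops to a single bond, and O9-C4 drops to a single bond. The formal charges on N7 and O3 are gone in the product.

The product is a five-membered ring of two carbons, two oxygens and one nitrogen. Going round it from C8, one passes N7, O3, C4 and O9, and then returns to C8. C4 keeps its difluoromethyl group and its cyclopropyl ring, C8 keeps its methyl group and hydrogen, and N7 keeps its methyl group. The drawing gives C8 and C4 each a fixed configuration in the product. This path runs through the exo transition state.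

At the saddle point, how far have C8-O9 and O3-C4 come, and where does that stand among steps of the same kind?

A bond's progress is the share made of its change in Wiberg bond order from end to end of the path; the energies, electronic, in the gas phase, at B3LYP-D3(BJ)/def2-SVP, count from the complex of the two partners. The barrier comes to 15.1 kcal/mol, the reaction energy to -4.9 kcal/mol. At the saddle point C8-O9 measures 2.00 Å (bond order 0.34) and O3-C4 measures 1.77 Å (bond order 0.54). There the two forming bonds have come 47% of their way on the mean; in its class, 31 steps computed alike, the median is 47% and eight of ten lie between 44% and 49%: this step lies inside that span. These steps split at their median reaction energy, -6.6 kcal/mol: the more downhill half has its saddle points at a median of 46%, the other half at 47%: within a point of each other: in this class the two halves do not part; this step is of the less downhill half. Beside two other classes computed alike, from the most downhill on, each with its median reaction energy and the median of how far the bonds have come at its saddle points: a 1,3-dipolar cycloaddition of a nitrile imine to an alkyne, 156 steps: -108.0 kcal/mol, 15%; a cycloreversion of a primary ozonide to a carbonyl oxide and a carbonyl compound, 32 steps: -10.1 kcal/mol, 54%; this step's class, 31 steps: -6.6 kcal/mol, 47%. On a next step of this step's class allow for 3 points to either side of the class's median: eight of ten or more of its steps lie within that. At ωB97M-V/def2-TZVP the median reaction energy for this step's class would be about -14 kcal/mol in place of -6.6 kcal/mol. At ωB97M-V/def2-TZVP the median reaction energy for the cycloreversion of a primary ozonide to a carbonyl oxide and a carbonyl compound would be about -4 kcal/mol in place of -10.1 kcal/mol.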